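Look at the groups on and next to the reacting atoms in this reaction as drawn: `[CH2:1]=[CH:2][CH:8]=[O:3].C1CO[CH:9]=[CH:5]C1>>C1CO[C@H:9]2[O:3][CH:8]=[CH:2][CH2:1][C@H:5]2C1`. As drawn, from left to right, this step is a hetero-Diels-Alder reaction of a heterodiene with an alkene.

What sits where? In `[CH2:1]=[CH:2][CH:8]=[O:3]`, acrolein, C1 is an unsubstituted methylene end, double-bonded to C2. C2 carries one hydrogen and is joined by a single bond to C8, the aldehyde carbon, which bears one hydrogen and a double bond to O3. The four atoms C1, C2, C8 and O3 thus make one chain of alternating double and single bonds, with carbon at one end and oxygen at the other.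

And the other molecule? `[CH:5]1=[CH:9]OCCC1` is a dihydropyran, a six-membered ring with one oxygen and one double bond, which lies between C5 and C9. C9 carries one hydrogen and is bonded directly to the ring oxygen. C5 carries one hydrogen and a ring methylene group.

Which bonds change? Two bonds form: C1-C5 joins the methylene end of the chain to the ring carbon next to the ring methylene, and O3-C9 joins the aldehyde oxygen to the ring carbon that bears the ring oxygen. In the same step C5-C9 drops to a single bond, C1-C2 drops to a single bond, C8-O3 drops to a single bond, and C2-C8 rises to a double bond. At the saddle point the reacting atoms form a ring of six atoms, endo in shape.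

What is new in the product, `[CH:2]1=[CH:8][O:3][C@@H:9]2OCCC[C@@H:5]2[CH2:1]1`? A new six-membered ring holds O3 and a double bond between C2 and C8, and it shares the C5-C9 bond with the original ring. C9 now bears two oxygens, and C5 bears C1.

Counted from the separated molecules: electronic energies, gas phase, geometries from B3LYP-D3(BJ)/def2-SVP throughout. Between B3LYP-D3(BJ)/def2-SVP and B3LYP-D3(BJ)/def2-TZVP this step's barrier moves by +4.1 kcal/mol: from 17.0 kcal/mol to 21.1 kcal/mol. Eight of ten of the 153 steps of its class computed alike show a move between +3.0 kcal/mol and +4.5 kcal/mol, with a median of +3.8 kcal/mol: this step lies inside that span. For a next step of this class computed alike: add the class's median to the barrier at B3LYP-D3(BJ)/def2-SVP and allow for 0.8 kcal/mol: in eight of ten or more of these steps the sum lay that near the barrier at B3LYP-D3(BJ)/def2-TZVP. For this step the sum is 20.8 kcal/mol and the barrier at B3LYP-D3(BJ)/def2-TZVP 21.1 kcal/mol: 0.3 kcal/mol apart, within the allowance; without the median added the miss is 4.1 kcal/mol; this step is itself among the 153 steps counted.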